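In `Clc1cccc(/[CH:6]=[CH:9]/[CH2:7][B:4](Cl)Cl)c1>>Clc1cccc([C@H:6]([B:4](Cl)Cl)[CH:9]=[CH2:7])c1` the bond to make is B4-C6 and the bond to break is B4-C7, which carries boron from one end of a three-carbon chain to the other. One molecule goes in and one comes out, and the two are isomers. The reactant is an open-chain organoboron compound. Its boron, B4, has three neighbours: two chlorines and the methylene carbon C7. C7 bears two hydrogens and is joined to C9. C9 bears one hydrogen and is joined through a trans double bond to C6. C6 is the far end of the chain from boron. It bears one hydrogen and a benzene ring directly, and that ring has a chlorine meta to the chain. As boron changes carbon, the double bond changes place: C7-C9 rises to a double bond and C9-C6 drops to a single bond. In the product, C6 bears boron, hydrogen, the chlorinated ring and C9, and it is a stereocentre as drawn. C7 is now a terminal methylene.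

Of this reaction's class 32 reactions are computed by us and summarised on a card (the numbers of one class's reactions, counted together); each is, as drawn, a 1,3-borotropic shift of an allylboron compound; without exception they start from an allyldichloroborane with an (E) group on the far end carbon of the allyl part. Energies are electronic energies at ωB97M-V/def2-TZVP//B3LYP-D3(BJ)/def2-SVP in the gas phase; a barrier counts from the minimum at the reactant end of the path. The barriers on the card centre on a median of 22.5 kcal/mol and, for eight of ten, stay between 21.0 kcal/mol and 25.6 kcal/mol. Estimating each member by the median of all the others gives a mean absolute error of 1.3 kcal/mol, and 84% of the members come out within two kcal/mol. Left out in its turn, this reaction is given 22.5 kcal/mol. The calculation on this reaction itself puts the barrier at 22.5 kcal/mol. That lies inside the span of the card's middle eight tenths. The estimate came out exactly right, to the tenth; the card's mean error is 1.3 kcal/mol. At the saddle point, in eight of ten of the card's reactions B4-C6 measures between 1.73 Å and 1.77 Å; the card's estimate is 1.75 Å, the calculated length 1.76 Å; in eight of ten of the card's reactions B4-C7 measures between 1.85 Å and 1.92 Å; the card's estimate is 1.89 Å, the calculated length 1.90 Å.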